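At the reactant end of the path, every bond stands as drawn on the left of this scheme: `CC[CH:8]=[N+:7]=[N-:2].COC[C:6](C)=[S:1]>>CC[C@@H:8]1[N:7]=[N:2][C@:6](C)(COC)[S:1]1`. Two molecules take part. In `CC[CH:8]=[N+:7]=[N-:2]` the atoms C8, N7 and N2 form a row joined by two double bonds, with a formal positive charge on N7 and a formal negative charge on N2 at the end of the row; C8 at the other end carries an ethyl group and one hydrogen. In `COC[C:6](C)=[S:1]` C6 carries a methyl group and a methoxymethyl group and is doubly bonded to S1.

The step drawn here, read from left to right, is a 1,3-dipolar cycloaddition of a diazo compound to a thiocarbonyl group.

The right side of the scheme, `CC[C@@H:8]1[N:7]=[N:2][C@:6](C)(COC)[S:1]1`, holds a ring of five atoms, C8, N7, N2, C6 and S1, and no formal charges remain. Two bonds form, C8-S1 and N2-C6, so the row of three atoms and the pair C6 and S1 close into that ring. The drawing pairs C8 with S1 and N2 with C6. In the same drawing C8-N7 drops to a single bond and S1-C6 drops to a single bond, and N7-N2 is drawn double on both sides. C8 and C6 each end up as a stereocentre, with the configuration that the product formula specifies.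

What the drawing leaves open concerns the path between these two structures: its height, the position of its summit, and the timing of the two new bonds. Two conventions apply from here on. Unless the sentence names something else, read every energy as electronic energy at B3LYP-D3(BJ)/def2-SVP in the gas phase and every barrier as measured from the complex of the two partners. Bond orders are Wiberg bond orders in the IAO basis and charges are IAO charges.

The atoms to watch are C8 and S1, and N2 and C6, the pairs that the new bonds join. 1% of the way along the stretch of the path in which the bonds change, the electronic energy at B3LYP-D3(BJ)/def2-SVP in the gas phase lies 1.6 kcal/mol above the complex of the two partners; C8-S1 measures 2.90 Å (bond order 0.07), N2-C6 measures 2.69 Å (0.08).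

Where does the transition state lie? The transition state is reached at 41% of the stretch of the path in which the bonds change. The calculation finds a barrier of 5.3 kcal/mol above the complex of the two partners, in electronic energy at B3LYP-D3(BJ)/def2-SVP in the gas phase. Beside it stands a barrier of 6.3 kcal/mol above the complex of the two partners, in electronic energy at ωB97M-V/def2-TZVP//B3LYP-D3(BJ)/def2-SVP in the gas phase. How far have the two forming bonds come at that point? Early or late is judged here by the bond orders: on average the two forming bonds have come 29% of their way at the transition state (early under 40%, late over 60%), which makes it early; the place on the way, in per cent of the stretch, is a second measure.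

Do C8-S1 and N2-C6 change together, or one after the other? Along the path C8-S1 and N2-C6 change together, and C8-S1 and N2-C6 are about equally far along at the transition state. At what point of the stretch does each of them reach the middle of its change? C8-S1 reaches half of its change at 56% of the stretch of the path in which the bonds change, and N2-C6 reaches half of its change at 58% of that stretch. The path has a single stage.

The atoms to read again are C8 with S1 and N2 with C6. 98% of the way along the stretch of the path in which the bonds change, the electronic energy at B3LYP-D3(BJ)/def2-SVP in the gas phase lies 21.3 kcal/mol below the complex of the two partners; C8-S1 measures 1.98 Å (bond order 0.89), N2-C6 measures 1.54 Å (0.92). From the point at 98% of that stretch the energy has 4.7 kcal/mol yet to fall to the minimum at the product end of the path. The calculation gives a reaction energy that comes to -26.0 kcal/mol between the minima at the two ends of the path, in electronic energy at B3LYP-D3(BJ)/def2-SVP in the gas phase. B3LYP-D3(BJ)/def2-SVP puts this step's reaction energy too high: on the same geometries ωB97M-V/def2-TZVP gives -34.2 kcal/mol.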